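Look at the left side of this reaction: `CO[C:3]1=[CH:2][C:1](=O)[C@@H:7]1OC(C)=O>>CO/[C:3]([CH:2]=[C:1]=O)=[CH:7]/OC(C)=O`. The ring there has four carbons. C1 carries the carbonyl oxygen, C7 beside it carries a hydrogen and the acetoxy group, C3 carries the methoxy group, and C2, between C1 and C3, carries a hydrogen. What has to change on the way to the right side? C1-C7 breaks, and the ring opens. C1-C2 rises to a double bond, C3-C7 rises to a double bond, and C2-C3 drops to a single bond.

As drawn, from left to right, this step is an electrocyclic ring opening of a cyclobutenone to a vinylketene.

Where do the structures come from? The saddle point and the minima on both sides were optimised at B3LYP-D3(BJ)/def2-SVP, and every other level here is a single point on those structures. Two questions are open. How high is the barrier for this step? And how far does that number differ from one level to the next?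

Barriers are counted from the reactant at its lowest located minimum; unless something else is named they are given in electronic energy, in the gas phase, at B3LYP-D3(BJ)/def2-SVP. Take the geometry's own level to begin with: the calculation has a 31.1 kcal/mol barrier in electronic energy above the reactant at its lowest located minimum at B3LYP-D3(BJ)/def2-SVP in the gas phase. Beside it you have a -0.3 kcal/mol reaction energy in electronic energy between the separate, relaxed molecules of the two sides at B3LYP-D3(BJ)/def2-SVP in the gas phase.

Now the single points, one functional after another, one basis set after another. What comes out at M06-2X/6-31G(d)? The step has a 35.5 kcal/mol barrier in electronic energy above the reactant at its lowest located minimum at M06-2X/6-31G(d)//B3LYP-D3(BJ)/def2-SVP in the gas phase. Its two sides come with a 2.8 kcal/mol reaction energy in electronic energy between the separate, relaxed molecules of the two sides at M06-2X/6-31G(d)//B3LYP-D3(BJ)/def2-SVP in the gas phase. Going from B3LYP-D3(BJ)/def2-SVP to M06-2X/6-31G(d)//B3LYP-D3(BJ)/def2-SVP, in electronic energy in the gas phase, raises the barrier, counted from the reactant at its lowest located minimum, by 4.4 kcal/mol.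

Keep that functional and change the basis set. You now read a 34.2 kcal/mol barrier in electronic energy above the reactant at its lowest located minimum at M06-2X/6-311+G(d,p)//B3LYP-D3(BJ)/def2-SVP in the gas phase. The two sides stand at a 1.0 kcal/mol reaction energy in electronic energy between the separate, relaxed molecules of the two sides at M06-2X/6-311+G(d,p)//B3LYP-D3(BJ)/def2-SVP in the gas phase. Going from B3LYP-D3(BJ)/def2-SVP to M06-2X/6-311+G(d,p)//B3LYP-D3(BJ)/def2-SVP, in electronic energy in the gas phase, raises the barrier, counted from the reactant at its lowest located minimum, by 3.1 kcal/mol.

Next, what about PBE0-D3(BJ)/def2-SVP? Here the step has a 34.1 kcal/mol barrier in electronic energy above the reactant at its lowest located minimum at PBE0-D3(BJ)/def2-SVP//B3LYP-D3(BJ)/def2-SVP in the gas phase. For its two sides you find a 4.2 kcal/mol reaction energy in electronic energy between the separate, relaxed molecules of the two sides at PBE0-D3(BJ)/def2-SVP//B3LYP-D3(BJ)/def2-SVP in the gas phase. Going from B3LYP-D3(BJ)/def2-SVP to PBE0-D3(BJ)/def2-SVP//B3LYP-D3(BJ)/def2-SVP, in electronic energy in the gas phase, raises the barrier, counted from the reactant at its lowest located minimum, by 3.0 kcal/mol.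

Change the basis set once again. The calculation now has a 33.1 kcal/mol barrier in electronic energy above the reactant at its lowest located minimum at PBE0-D3(BJ)/def2-TZVP//B3LYP-D3(BJ)/def2-SVP in the gas phase. With it goes a 4.1 kcal/mol reaction energy in electronic energy between the separate, relaxed molecules of the two sides at PBE0-D3(BJ)/def2-TZVP//B3LYP-D3(BJ)/def2-SVP in the gas phase. Going from B3LYP-D3(BJ)/def2-SVP to PBE0-D3(BJ)/def2-TZVP//B3LYP-D3(BJ)/def2-SVP, in electronic energy in the gas phase, raises the barrier, counted from the reactant at its lowest located minimum, by 2.0 kcal/mol.

One level remains. What does it give you? The step has a 35.3 kcal/mol barrier in electronic energy above the reactant at its lowest located minimum at ωB97X-D/def2-TZVP//B3LYP-D3(BJ)/def2-SVP in the gas phase. Its two sides come with a 3.8 kcal/mol reaction energy in electronic energy between the separate, relaxed molecules of the two sides at ωB97X-D/def2-TZVP//B3LYP-D3(BJ)/def2-SVP in the gas phase. Going from B3LYP-D3(BJ)/def2-SVP to ωB97X-D/def2-TZVP//B3LYP-D3(BJ)/def2-SVP, in electronic energy in the gas phase, raises the barrier, counted from the reactant at its lowest located minimum, by 4.3 kcal/mol.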